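Which bonds have to be made and broken here? Read them off the reaction as drawn: `COC(OC)[C:8]1=[CH:9][CH:2]=[CH:7][C@@H:1]1[B:5](C)C>>COC(OC)[C:8]1=[CH:1][C@@H:7]([B:5](C)C)[CH:2]=[CH:9]1`. As drawn, from left to right, this step is a [1,5]-sigmatropic shift of a boryl group around a cyclopentadiene ring. One bond forms, B5-C7, and one breaks, B5-C1.

What is B5? It is the boron atom of a dimethylboryl group: it bears two methyl groups, and in the reactant its third partner is C1. Now walk around the five-membered carbon ring of the reactant. C1 is the one saturated ring atom, and it bears B5 and a hydrogen. Its two ring neighbours are C7 and C8. C8 carries the dimethoxymethyl group, and it is double-bonded to C9. C9 is joined to C2, and C2 is double-bonded to C7. Each of C9, C2 and C7 bears one hydrogen.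

And what happens to the double bonds of the ring? You can read that off the two drawings as well. C1-C8 rises to a double bond, and so does C2-C9. C7-C2 drops to a single bond, and so does C9-C8. Four ring bonds therefore change order, while the one bond to boron is exchanged for another.

What is new in the product? C7 is now the saturated ring atom, bearing the dimethylboryl group and its hydrogen, and C1 keeps one hydrogen as a member of the new double bond to C8. Where is the dimethoxymethyl group now? It is still on C8, and C1 now stands between C8 and the boron-bearing carbon.

Counted from the reactant at its lowest located minimum: electronic energies, gas phase, geometries from B3LYP-D3(BJ)/def2-SVP throughout. 0.0 kcal/mol: by so much this step's barrier moves from B3LYP-D3(BJ)/def2-SVP, 6.3 kcal/mol, to B3LYP-D3(BJ)/def2-TZVP, 6.3 kcal/mol. Of its class 38 steps are computed alike: for them that move has a median of +0.7 kcal/mol, and eight of ten lie between +0.3 kcal/mol and +0.9 kcal/mol: this step lies under the lower end of that span. The barrier at B3LYP-D3(BJ)/def2-SVP with the class's median added came within 0.4 kcal/mol of the barrier at B3LYP-D3(BJ)/def2-TZVP in eight of ten or more of these steps: allow for as much on a next step of the class. For this step the sum did not come within the allowance: 7.0 kcal/mol, 0.7 kcal/mol from its barrier at B3LYP-D3(BJ)/def2-TZVP; with nothing added the two barriers lie 0.0 kcal/mol apart; this step is itself among the 38 steps counted.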